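Student: Which bonds change in this step, and what sits at the reacting atoms?

Tutor: Read the groups off the drawing: `[CH:8]#[N+:9][CH2-:2].CN(C)[CH:7]=[CH2:1]>>CN(C)[C@@H:7]1[CH:8]=[N:9][CH2:2][CH2:1]1`. As drawn, from left to right, this step is a 1,3-dipolar cycloaddition of a nitrile ylide to an alkene. In the ylide, C8 carries one hydrogen and a triple bond to N9, which bears the formal positive charge; N9 is also bonded to C2, a methylene end with the formal negative charge. In the alkene, C7 carries a dimethylamino group and one hydrogen, and C1 is a methylene end. The new bond C8-C7 forms, and the new bond C2-C1 forms. C7-C1 drops to a single bond, and the carbon-nitrogen triple bond becomes a double bond, which leaves the product with no formal charges. The product has a five-membered ring of C7, C8, N9, C2 and C1, with C7 drawn as a stereocentre.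

Every barrier is taken from the separated molecules; the barriers told here are electronic energies, all at B3LYP-D3(BJ)/def2-SVP; no structure was relaxed in a solvent model: each such model acts on the gas-phase geometries as they are. This step has a barrier of 5.9 kcal/mol in the gas phase and one of 8.7 kcal/mol in a conductor-like polarizable continuum model of acetonitrile; the shift with the change of medium is +2.8 kcal/mol. In the class as counted, 166 steps, the shift of the barrier has +1.8 kcal/mol as its median and +0.8 kcal/mol to +2.7 kcal/mol as the span of eight in ten; this step, itself counted, lies above that span. For a further step that belongs to this class, to get the barrier in the conductor-like model of acetonitrile, add 1.8 kcal/mol to the one in the gas phase, the margin being 1.0 kcal/mol, the span's greatest distance from the median; no error of a continuum model is in that margin, only the spread of the shift; at 1.0 kcal/mol the margin is over half of the median's 1.8 kcal/mol: the rule says which way the barrier shifts rather than how far. For the step at hand, 5.9 kcal/mol plus 1.8 kcal/mol gives 7.7 kcal/mol, while the conductor-like model of acetonitrile gives 8.7 kcal/mol, a distance of 1.0 kcal/mol, inside the margin; the barrier in the gas phase, left as it is, lies 2.8 kcal/mol from the value computed in the conductor-like model of acetonitrile; the margin goes by the span's longer side, so a step past the end that lies nearer the median may still be inside it.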